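Bonds to account for, reading the drawn reaction `Clc1ccccc1[C@@H:1]1[CH:5]=[CH:9][CH2:11][CH:6]=[CH:3]1>>Clc1ccccc1-[c:1]1[cH:5][cH:9][cH:11][cH:6][cH:3]1.[H][H]`: H1-H11 has to form, while H1-C1 and C11-H11 have to break. The step drawn here, read from left to right, is a loss of dihydrogen from a cyclohexa-1,4-diene to an arene.

Note to self, walk the reactant ring atom by atom: C1, C5, C9, C11, C6, C3, back to C1. It is a six-membered carbon ring, and its drawn double bonds are C5-C9 and C6-C3. C1 and C11 are the two saturated ring atoms. They stand opposite each other, with two ring carbons between them on either side. Both departing hydrogens sit on those two atoms, H1 on C1 and H11 on C11, so one hydrogen leaves from each, and the pair ends up as dihydrogen, the second product.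

Now what sits on the reacting atoms. C1 carries H1 and a chlorophenyl ring. C11 is a methylene: it holds H11 and a second hydrogen with no label, and that second hydrogen stays on C11 in the product. C11 bears no group other than hydrogen. C5, C9, C6 and C3 each carry one hydrogen and nothing else, so the neighbours of C1 on both sides, C5 and C3, are unsubstituted ring carbons, and so are the neighbours of C11, C9 and C6. The chlorine stands on the aryl ring, on the carbon right next to the one bonded to C1, which puts it three bonds away from C1.

Then the ring bonds, all six of which change order. C1-C5, C1-C3, C9-C11 and C11-C6 start as single bonds and gain double-bond character. C5-C9 and C6-C3 start as double bonds and end as bonds of the arene ring, with their order going down. The chlorophenyl ring is drawn unchanged on both sides. The product has two six-membered rings joined by a single bond at C1, with the chlorine still in its place.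

Question to carry along the path: how far have H1-H11, H1-C1 and C11-H11 come at the saddle point?

Counted from the minimum at the reactant end of the path, the energies are electronic, at B3LYP-D3(BJ)/def2-SVP in the gas phase; how far a bond has come is measured by the share made of its change in Wiberg bond order from end to end of the path. 45.9 kcal/mol up to the saddle point, -5.0 kcal/mol from end to end of the path. The saddle point has H1-H11 at 1.04 Å (bond order 0.41), H1-C1 at 1.50 Å (bond order 0.45) and C11-H11 at 1.47 Å (bond order 0.48). The 45 steps of its class, computed alike, have a median of 47% for how far the three forming and breaking bonds have come at the saddle point, and eight of ten lie between 46% and 48%; here it is 46% on the mean: this step lies at the lower edge of that span. Cut in two at their median reaction energy, -3.4 kcal/mol, these steps part so: the more downhill half has its saddle points at a median of 46%, the other half at 48%: in this class the bonds have come less far at the saddle points of the more downhill steps; this step is of the more downhill half. Beside two other classes computed alike, from the most downhill on, each with its median reaction energy and the median of how far the bonds have come at its saddle points: a 1,3-dipolar cycloaddition of a nitrile imine to an alkyne, 149 steps: -107.9 kcal/mol, 15%; a 4 pi electrocyclic ring closure of a pentadienyl cation, 43 steps: -19.5 kcal/mol, 29%; this step's class, 45 steps: -3.4 kcal/mol, 47%.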